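`C/[CH:6]=[CH:7]/[CH-:8][N+:4](c1ccc(C#N)cc1)=[CH2:5]>>C[C@H:6]1[CH2:5][N:4](c2ccc(C#N)cc2)[CH:8]=[CH:7]1`

`C/[CH:6]=[CH:7]/[CH-:8][N+:4](c1ccccc1Cl)=[CH2:5]>>C[C@@H:6]1[CH2:5][N:4](c2ccccc2Cl)[CH:8]=[CH:7]1`

One class holds both reactions shown: taken from left to right as drawn, either one is a 1,5-electrocyclisation of a C-vinyl azomethine ylide.

One change separates the two structures: the group on N4. The 4-cyanophenyl member has a phenyl ring with a cyano group on the ring carbon opposite the one bonded to N4. The 2-chlorophenyl member has a phenyl ring with a chlorine on a ring carbon directly next to the one bonded to N4. Now the left-hand side, same for both: an open chain. C5 is a methylene end, double-bonded to N4, and N4 carries a positive formal charge. C8, also on N4, carries a negative formal charge and links to C7. C7 and C6 are joined by a double bond, and C6 bears a methyl group. The right-hand side is a neutral five-membered ring. Its ring atoms are N4, C5, C6, C7 and C8. C5-C6 is the new bond, and it closes the ring. Nothing is cut apart. N4-C5 drops to a single bond, C7-C6 drops to a single bond, and C8-C7 rises to a double bond. Worth noting for both sides: the changed group sits right on N4, an atom whose bonds change, while the cyano group and the chlorine stand further off, out on the phenyl ring.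

At neither level is a structure relaxed again: reactants and products stand as optimised at B3LYP-D3(BJ)/def2-SVP; what is compared throughout is the electronic reaction energy in the gas phase; one definition serves both members: right-hand side less left-hand side, taken between the reactant and the product, each at its lowest located minimum; two reaction energies within 1.0 kcal/mol of each other are too close to call; otherwise the more negative one is named as the lower.

The 4-cyanophenyl member's reaction energy at B3LYP-D3(BJ)/def2-SVP amounts to -45.1 kcal/mol, the 2-chlorophenyl member's to -41.0 kcal/mol, so that the 4-cyanophenyl member lies 4.1 kcal/mol lower.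

At B3LYP-D3(BJ)/def2-TZVP, -42.5 kcal/mol is computed as the reaction energy of the 4-cyanophenyl member, -37.7 kcal/mol as that of the 2-chlorophenyl member; the difference comes to 4.8 kcal/mol, and the lower value belongs to the 4-cyanophenyl member.

Subtracting the 4-cyanophenyl member's reaction energy from the 2-chlorophenyl member's gives the energy of a formal exchange: the 2-chlorophenyl member's reaction forwards, the 4-cyanophenyl member's backwards.

The shifts from B3LYP-D3(BJ)/def2-SVP to B3LYP-D3(BJ)/def2-TZVP are +2.6 kcal/mol (the 4-cyanophenyl member) and +3.3 kcal/mol (the 2-chlorophenyl member); that takes the difference from +4.1 kcal/mol to +4.8 kcal/mol: a change of 0.7 kcal/mol.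

For 154 counted pairs from 112 reactions of the class, the median shift of a reaction energy is 2.7 kcal/mol in size, the median change of a difference 0.4 kcal/mol; eight in ten differences change by 0.6 kcal/mol or less; 132 pairs can be ranked at B3LYP-D3(BJ)/def2-SVP, and at B3LYP-D3(BJ)/def2-TZVP the ranking is unchanged in 127, reversed in none and lost, as too close, in 5; the pairs counted for the class include this pair.

Given a further pair from this class, no correction is applied: the difference at B3LYP-D3(BJ)/def2-SVP is taken over at B3LYP-D3(BJ)/def2-TZVP, and eight times out of ten that misses by 0.6 kcal/mol or less; the lower member stays the lower in 127 of 132 pairs that can be ranked; for a single reaction energy the median shift is 2.7 kcal/mol: at least twice a difference's 0.4 kcal/mol; the accuracy of either level is not what these counts test.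

This pair: a change of 0.7 kcal/mol in the difference, outside the 0.6 kcal/mol that covers eight pairs in ten; the ranking is the same both times: the 4-cyanophenyl member lies lower at B3LYP-D3(BJ)/def2-SVP and at B3LYP-D3(BJ)/def2-TZVP.

How often such an estimate holds was counted on some computed cases of the class; for further cases it may hold less often.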